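`C[C:1]1=[CH:3][CH2:4][S:2](=O)(=O)[CH2:8][CH:6]=[C:9]1Br`

What has to be made and broken at C4-S2 and C8-S2 in `C[C:1]1=[CH:3][CH2:4][S:2](=O)(=O)[CH2:8][CH:6]=[C:9]1Br>>C/[C:1]([CH:3]=[CH2:4])=[C:9](\Br)[CH:6]=[CH2:8].O=[S:2]=O`?

The step drawn here, read from left to right, is a cheletropic loss of sulfur dioxide from a 2,7-dihydrothiepine 1,1-dioxide to a hexa-1,3,5-triene whose middle double bond is cis along the chain.

In the triene that forms, the chain runs cis through the middle double bond, so the two other groups on that bond, one of them a methyl group, stand cis to each other; whether the bond is labelled E or Z depends only on the priority ranks of its groups.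

What stands on the left side? One molecule, a ring of seven atoms, six of them carbon and one sulfur, with two carbon-carbon double bonds. The ring runs C1, C3, C4, S2, C8, C6, C9 and back to C1, and its double bonds lie at C3-C1 and C9-C6.

What stands on the right side? Two separate molecules. One is the open triene, whose chain runs C4, C3, C1, C9, C6, C8. The other is sulfur dioxide, built around S2.

Which bonds change? C4-S2 breaks and C8-S2 breaks. No bond forms between atoms that are apart on the left side. C4-C3 rises to a double bond, C1-C9 rises to a double bond, and C6-C8 rises to a double bond. C3-C1 drops to a single bond, and C9-C6 drops to a single bond.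

What sits at the reacting atoms? C4 and C8 are methylene carbons, each with two hydrogens. S2 bears two oxygen atoms. C3 and C6 each bear one hydrogen, C1 bears a methyl group, and C9 bears a bromine atom.

The geometries come from B3LYP-D3(BJ)/def2-SVP and stay the same at both levels; each reaction energy is taken between the separate, relaxed molecules of the two sides; the comparison is of electronic energies in the gas phase.

For this step the calculation gives a reaction energy of 14.3 kcal/mol at B3LYP-D3(BJ)/def2-SVP and of 22.7 kcal/mol at ωB97M-V/def2-TZVP: the reaction energy shifts by +8.4 kcal/mol.

Over 137 counted steps of this class, the median shift is +7.2 kcal/mol, with eight of ten between +5.3 kcal/mol and +8.6 kcal/mol; this step is among those counted and lies inside that span.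

For a further step of this class, the estimate of the reaction energy at ωB97M-V/def2-TZVP is the value at B3LYP-D3(BJ)/def2-SVP plus 7.2 kcal/mol, give or take 1.9 kcal/mol, that span's farthest reach from its median; the margin tells how well the one level can stand in for the other in this class, not how accurate either is.

Applied to this step, the rule turns 14.3 kcal/mol into 21.5 kcal/mol (plus 7.2 kcal/mol), where ωB97M-V/def2-TZVP gives 22.7 kcal/mol; the two values lie 1.2 kcal/mol apart, inside the margin; the rule aside, 8.4 kcal/mol separates the value at B3LYP-D3(BJ)/def2-SVP from the value at ωB97M-V/def2-TZVP.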